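How does this alkyne line up on the nitrile oxide, and what does each way round come to at the transition state?

Begin with what sits where in the drawings. In `C1CC1[C:1]#[N+:5][O-:4]` a cyclopropyl ring hangs on C1, the carbon end of the dipole; C1 is joined to N5, and N5 to O4, which bears the negative formal charge. In `C1CC1[C:7]#[CH:9]` the triple bond runs between C7 and C9. C7 carries the second cyclopropyl ring, while C9 carries only hydrogen. So the alkyne has one substituted end and one bare end, and the dipole has two ends that can each take one of them.

That gives a fork. One way round is `C1CC1[C:1]#[N+:5][O-:4].C1CC1[C:7]#[CH:9]>>C1CC1[c:1]1[n:5][o:4][cH:9][c:7]1C1CC1`: C1-C7 forms and O4-C9 forms. The substituted alkyne carbon bonds to the dipole's carbon here, and this is the substituted carbon at carbon path. The two cyclopropyl rings sit on neighbouring ring atoms of its product, `c1onc(C2CC2)c1C1CC1`. The other way round is `C1CC1[C:1]#[N+:5][O-:4].C1CC1[C:7]#[CH:9]>>C1CC1[c:1]1[n:5][o:4][c:7](C2CC2)[cH:9]1`: C1-C9 forms and O4-C7 forms. Here the substituted alkyne carbon bonds to oxygen, and this is the substituted carbon at oxygen path. Its product, `[cH:9]1[c:1](C2CC2)[n:5][o:4][c:7]1C1CC1`, has C9 with its hydrogen between the two ring-bearing carbons. Both paths make a ring of five atoms from the same two molecules; what differs is the orientation.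

What could one say before any calculation? The forecaster reasoned that the carbon end of a nitrile oxide should be the electrophilic terminus and the oxygen end the nucleophilic one. It reasoned that C9 should carry the larger coefficient of the filled alkyne orbital. It reasoned that C7 should carry the larger coefficient of the empty one. The forecaster expected that the matched pairing would be C1 with C9 and O4 with C7. It also expected the forming C1-C7 bond to bring the two cyclopropyl groups into close contact. The forecaster thought that both effects would push the same way. The forecaster expected that the substituted carbon at oxygen path would have the lower barrier. It also guessed a size for the gap between the two barriers.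

Now the energies: here the level is ωB97M-V/def2-TZVP//B3LYP-D3(BJ)/def2-SVP in the gas phase, energies are told in electronic energy and a barrier is measured from the separated molecules, save where something else is named. On the ordering of the two barriers, the blind forecast that the substituted carbon at oxygen path would have the lower barrier holds: the barrier in electronic energy above the separated molecules at ωB97M-V/def2-TZVP//B3LYP-D3(BJ)/def2-SVP in the gas phase on the substituted carbon at carbon path, 15.4 kcal/mol, is higher than that on the substituted carbon at oxygen path, 14.1 kcal/mol. As for the size of the separation, the blind forecast of 3.0 kcal/mol for the gap by which the substituted carbon at oxygen path would lie below the other, both barriers taken in electronic energy above the separated molecules at ωB97M-V/def2-TZVP//B3LYP-D3(BJ)/def2-SVP in the gas phase, came out 1.7 kcal/mol too large, which counts as a hit.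

Next, walk each path to its saddle point and look at the forming bonds. By bond order is meant the Wiberg bond order in the IAO basis, at B3LYP-D3(BJ)/def2-SVP. Take the orientation that joins C1 to C7: the calculation finds C1-C7 at 2.23 Å and O4-C9 at 2.30 Å at the transition state of the substituted carbon at carbon path. C1-C7 stands at 21% of its change in bond order, and O4-C9 stands at 18% of its change in bond order. C1-C7 and O4-C9 are about equally far along at the transition state of the substituted carbon at carbon path.

Now the orientation that joins C1 to C9: its optimised structure has C1-C9 at 2.19 Å and O4-C7 at 2.43 Å at the transition state of the substituted carbon at oxygen path. C1-C9 stands at 21% of its change in bond order, and O4-C7 stands at 14% of its change in bond order. The transition state is early in both paths.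

Setting the two paths side by side, the substituted carbon at oxygen path is favoured over the substituted carbon at carbon path, of the paths computed: the barrier in electronic energy above the separated molecules at ωB97M-V/def2-TZVP//B3LYP-D3(BJ)/def2-SVP in the gas phase of the substituted carbon at oxygen path lies 1.3 kcal/mol below that of the substituted carbon at carbon path. The energies from the geometry's own level can stand beside those: the barrier in electronic energy above the separated molecules at B3LYP-D3(BJ)/def2-SVP in the gas phase on the substituted carbon at oxygen path, 10.1 kcal/mol, is lower than that on the substituted carbon at carbon path, 11.5 kcal/mol. Turning from the saddle points to the two products, the reaction energy in electronic energy between the separate, relaxed molecules of the two sides at ωB97M-V/def2-TZVP//B3LYP-D3(BJ)/def2-SVP in the gas phase on the substituted carbon at oxygen path, -86.5 kcal/mol, is lower than that on the substituted carbon at carbon path, -82.8 kcal/mol.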